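The forecaster's first look falls on this drawing: `c1(cc(cc(c1)[CH2:8][C@@H:1](C1CC1)[O:5][C:6](=[O:7])C)C1(CC1)C#N)-c1c2c(ncc1)[nH]nc2C(F)(F)F>>C[C:6]([OH:7])=[O:5].c1(C2(C#N)CC2)cc(cc(/[CH:8]=[CH:1]/C2CC2)c1)-c1c2c([nH]nc2C(F)(F)F)ncc1`. The drawing shows a loss of acetic acid from an acetate. The forecaster thought of one concerted step, in which cleavage of the carbon-oxygen bond would run well in front of the hydrogen's move. It reasoned that C1 would carry substantial positive charge and that the departing acetate would carry negative charge. The hydrogen should then move as a proton between C8 and O7. The forecaster argued that the gas phase would offer no stabilization of that charge separation.

What would set the barrier, then? The forecaster took simple secondary acetates as its reference, and it argued that two features should lower the barrier here. The cyclopropyl ring on C1 should stabilize the developing cationic character. The aryl ring on C8 should make H8 more acidic and should conjugate with the forming double bond. The forecaster judged that the electron-withdrawing substituents on that ring would aid proton loss.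

What about the place of the proton? The forecaster expected it to sit roughly central between C8 and O7, somewhat closer to carbon. It reasoned that the carbon-hydrogen bond would stretch only after the carbon-oxygen bond had largely broken. Cation stabilization at C1 should favour a slightly less advanced transfer, while benzylic acidity should encourage it.

All of that is reasoning from drawings, so the first thing to ask for is a number. What is the barrier? A neural network potential named OrbMol v2 supplied the coordinates and energies. The potential stands in for ωB97M-V/def2-TZVPD. A small network trained on similar steps at the potential's target DFT level corrected each electronic energy. Gas-phase electronic energy is meant, measured from the reactant-side minimum. For this step the computation shows a 43.4 kcal/mol barrier. The blind guess of 41.0 kcal/mol for the barrier proved 2.4 kcal/mol too low. The barrier comes from a single starting conformer.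

What of the products? Here this step carries a reaction energy of 4.7 kcal/mol from one end of the path to the other, the products lying together as one complex.

Which bonds have to be watched? Between the drawn sides, O5-C1 and C8-H8 break, O7-H8 forms, C6-O7 falls to a single bond, and C6-O5 and C1-C8 each rise to a double bond. What measure of a bond is to be used? The Wiberg bond orders are those of GFN2-xTB. The acetate unit shows C6-O7 with a bond order of 1.40 at the saddle and C6-O5 with a bond order of 1.47. Beside them stands C1-C8 with a bond order of 1.29. The bonds that break and form appear as O5-C1 with a bond order of 0.33, C8-H8 with a bond order of 0.43 and O7-H8 with a bond order of 0.38.

And the distances? The leaving oxygen comes with an O5-C1 separation of 1.45 Å in the path's first minimum against an O5-C1 distance of 1.98 Å in the transition state.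

Where does H8 stand? The optimised structures have a C8-H8 separation of 1.09 Å at the path's reactant end against a C8-H8 distance of 1.33 Å in the transition state. The forecast of 1.28 Å for C8-H8 was 0.05 Å too short.

One distance remains to be asked for, on the oxygen side of that hydrogen. The computation returns O7-H8 of length 0.98 Å in the path's last minimum against an O7-H8 distance of 1.29 Å at the transition state. The guess of 1.34 Å for O7-H8 lay 0.05 Å too long. Electronic energies include no zero-point energy, and a hydrogen moves in this step.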